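`CO[B:2](OC)[CH2:9]/[CH:4]=[CH:1]\C.FC(F)[CH:7]=[O:5]`

The question is which bonds this step makes and breaks between its labelled atoms, and which groups stand at the atoms concerned. On the left, two methoxy groups sit on the boron atom B2, a methyl group sits on the alkene carbon C1, and a difluoromethyl group sits on the aldehyde carbon C7, as drawn here: `CO[B:2](OC)[CH2:9]/[CH:4]=[CH:1]\C.FC(F)[CH:7]=[O:5]>>CO[B:2](OC)[O:5][C@H:7](C(F)F)[C@H:1](C)[CH:4]=[CH2:9]`. As drawn, from left to right, this step is an allylboration of an aldehyde. The boron compound on the left has B2 attached to the methylene carbon C9. C9 is attached to C4, and C4 is joined to C1 by a double bond, drawn with the methyl group and C9 cis. The aldehyde has a double bond between C7 and O5. The right side holds one molecule, a borate ester. Two bonds are new there: C1-C7 forms between the alkene carbon and the aldehyde carbon, and B2-O5 forms between boron and the aldehyde oxygen. One bond is gone: C9-B2 breaks. C1-C4 drops to a single bond and C4-C9 rises to a double bond, which gives a vinyl group with C9 as its methylene end. O5-C7 drops to a single bond. C1 and C7 are drawn as neighbouring stereocentres on the right side.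

For both reaction energies the reactant side's energy is taken off the product side's: a difference between the separate, relaxed molecules of the two sides; throughout this class two molecules become one; energies, geometries and harmonic frequencies alike come from B3LYP-D3(BJ)/def2-SVP, gas phase. This step has an electronic reaction energy of -51.6 kcal/mol; with zero-point energy it stands at -48.1 kcal/mol: a correction of +3.5 kcal/mol. Zero-point energy is what vibrations hold even at absolute zero; where two molecules join, part of their translation and rotation turns into new vibrations, which add to the product side's zero-point energy. Leaving the class aside and counting all 22,029 computed steps in which two molecules become one, none larger than 28 non-hydrogen atoms, the middle one of the corrections is +4.5 kcal/mol; four in five stay between +3.4 kcal/mol and +5.6 kcal/mol; for a step whose class is not counted, that gives: electronic reaction energy plus 4.5 kcal/mol, margin 1.1 kcal/mol. That count is mostly of cycloadditions, though, and a whole class of any kind can lie outside its margin. For the 98 steps counted in this class alone the correction has a median of +4.0 kcal/mol and spans +3.3 kcal/mol to +4.6 kcal/mol in four cases of five; this step lies inside that range. The reaction energy with zero-point energy of a further step of this class is estimated by its electronic reaction energy plus 4.0 kcal/mol, the margin being 0.7 kcal/mol, as far as that range reaches from the median; it is the correction's spread that the margin measures: how accurate the reaction energy is at this level is another matter. Worked on this step, the rule by the count of molecules gives -47.1 kcal/mol; computed: -48.1 kcal/mol; 1.0 kcal/mol apart, inside the count's margin of 1.1 kcal/mol. With the class known, -51.6 kcal/mol plus 4.0 kcal/mol comes to -47.6 kcal/mol, which leaves 0.5 kcal/mol to the computed -48.1 kcal/mol, inside the class's margin of 0.7 kcal/mol; on this step the class's rule is the closer of the two.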